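Which bonds have to be made and broken, and between which labelled atoms, in `COc1ccc([C:6](=[O:5])[SiH3:2])cc1>>COc1ccc([C:6][O:5][SiH3:2])cc1`? As drawn, from left to right, this step is a 1,2-shift of silicon from carbon to oxygen in an acylsilane. Si2-O5 forms, Si2-C6 breaks, and C6-O5 drops to a single bond.

What is the molecule on the left? It is a benzene ring with two groups para to each other: a methoxy group and the carbonyl carbon C6. Besides its ring carbon, C6 has two partners, O5 through a double bond and Si2 through a single bond. Si2 bears three hydrogens, and O5 has C6 as its one neighbour.

What is the molecule on the right? Here O5 has two neighbours, joined by single bonds: C6 on one side and Si2 on the other. C6 is bonded to two atoms, its ring carbon and O5, and it carries no hydrogen and no formal charge: it is drawn as a carbene carbon.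

Which atom changes its partner? Si2 passes from C6 to O5, the atom directly bonded to C6 in the molecule on the left.

Barriers are told in electronic energy, at B3LYP-D3(BJ)/def2-SVP; every barrier is taken from the reactant at its lowest located minimum; the structures are the gas-phase ones throughout, and a solvent model is laid on them in single-point calculations. For this step the calculation gives a barrier of 33.9 kcal/mol in the gas phase and of 34.1 kcal/mol in a conductor-like polarizable continuum model of toluene: the change of medium shifts the barrier by +0.2 kcal/mol. With 105 steps of this class counted, the shift of the barrier has +0.5 kcal/mol as its median and +0.1 kcal/mol to +0.9 kcal/mol as the span of eight in ten; this step is one of the counted; it lies within that span. With a further step of the class in view, the barrier in the gas phase plus 0.5 kcal/mol serves as the estimate of the one in the conductor-like model of toluene; the margin that goes with the estimate is 0.4 kcal/mol (so far does the span reach from its median); the margin speaks of the shift alone and leaves open whether the continuum model is right; at 0.4 kcal/mol the margin is over half of the median's 0.5 kcal/mol: the rule says which way the barrier shifts rather than how far. On the present step 33.9 kcal/mol plus 0.5 kcal/mol comes out at 34.4 kcal/mol; in the conductor-like model of toluene the calculation finds 34.1 kcal/mol, and that leaves 0.3 kcal/mol, inside the margin; without the 0.5 kcal/mol of the rule the gap is 0.2 kcal/mol, the smaller of the two: here the 0.5 kcal/mol takes the estimate further off.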